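On seeing the two structures, the forecaster thought of a nitrile oxide adding across a vinyl sulfide to close a five-membered ring. Let us put the molecules on the board: partner A is `O=[N+]([O-])c1ccc([C:6]#[N+:7][O-:3])cc1`, which bears O3, C6 and N7, and partner B is `[CH2:5]=[CH:4]SC`, which bears C4 and C5. As drawn, the new ring needs two new bonds, C6-C5 forms and O3-C4 forms, and the methylthio group ends up on C4, next to the ring oxygen.

We retell the reasoning before we look at any number. The forecaster reasoned that the nitro group on the aryl ring should pull down the frontier orbitals of the nitrile oxide. It reasoned that the sulfur lone pair should push up the filled orbital of the alkene and gather density on the terminal carbon. The forecaster concluded that the vacant orbital of the nitrile oxide would pair with the filled orbital of the alkene. From that pairing it expected the contact between C6 and C5 to be the tighter of the two, since that contact should carry the flow of electrons. The oxygen end was expected to stay further out, since its carbon should be the poorer nucleophilic site. Both distances were expected to be long against the bonds of the product, and the forecaster judged that the two molecules would be bent only a little, so that the saddle point should come early. For the barrier, the forecaster argued that the pairing of the orbitals should take something off the usual cost of such an addition, and that an electronic energy would carry no entropy.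

Now we turn to the calculation, geometry to begin with. At the saddle point the reacting atoms make a ring of five atoms, and the optimised structure has C6-C5 measuring 2.21 Å at the transition state. The forecast of 2.15 Å for C6-C5 was 0.06 Å too short, which counts as a hit. For the oxygen end we find O3-C4 measuring 2.56 Å. On this second distance, the forecast of 2.45 Å for O3-C4 was 0.11 Å too short, which counts as a hit.

How far have the bonds come? A word on definitions: the bond orders are of Wiberg's kind, in the IAO basis and the charges are IAO charges, at B3LYP-D3(BJ)/def2-SVP. With that settled, C6-C5 stands at 29% of its change in bond order at the transition state, and O3-C4 stands at 16% of its change in bond order. The two forming bonds have made 22% of their change in bond order on average. As for where the saddle point lies on the path, the blind forecast that the transition state would be early holds: the transition state is early.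

The energy remains. Our convention: the level is ωB97M-V/def2-TZVP//B3LYP-D3(BJ)/def2-SVP in the gas phase and the energies are given in electronic energy, unless something else is named; a barrier is counted from the separated molecules. The geometry level by itself yields a barrier in electronic energy above the separated molecules at B3LYP-D3(BJ)/def2-SVP in the gas phase that comes to 4.5 kcal/mol. The single point on that geometry gives a barrier in electronic energy above the separated molecules at ωB97M-V/def2-TZVP//B3LYP-D3(BJ)/def2-SVP in the gas phase that comes to 10.3 kcal/mol. The blind forecast of 10.0 kcal/mol for the barrier in electronic energy above the separated molecules at ωB97M-V/def2-TZVP//B3LYP-D3(BJ)/def2-SVP in the gas phase was 0.3 kcal/mol too low, which counts as a hit.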